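`CC[C:4]#[N+:5][O-:7].C[C:3](C=O)=[CH2:1]`

What happens to the barrier of this ring closure when the formyl group on C3 is replaced by an acetyl group?

Begin with what the drawings show. The formyl member is `CC[C:4]#[N+:5][O-:7].C[C:3](C=O)=[CH2:1]>>CC[C:4]1=[N:5][O:7][C@@:3](C)(C=O)[CH2:1]1`, and the acetyl member is `CC[C:4]#[N+:5][O-:7].CC(=O)[C:3](C)=[CH2:1]>>CC[C:4]1=[N:5][O:7][C@@:3](C)(C(C)=O)[CH2:1]1`. In each of them C4 carries an ethyl group and is bonded to N5, which is bonded to O7. C1 is the methylene end of the alkene. C3, the other end, carries a methyl group and the carbonyl group. The new bonds are C4-C1 and O7-C3, and the product holds a ring of five atoms. The change stands directly on C3, an atom that gains a bond: the carbonyl carbon bears a hydrogen in the formyl member and a methyl group in the acetyl member.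

From these structures the forecaster reasoned that a formyl group would be the stronger acceptor. It expected the formyl group to lower the alkene's empty orbital more than an acetyl group, whose methyl would donate weakly into the carbonyl. That should leave the formyl alkene the more activated partner. The forecaster argued that the s-cis arrangement would bring the group on the carbonyl carbon close to the methyl on C3. For the formyl group that neighbour would be a hydrogen, and the arrangement should cost little. For the acetyl group two methyls should meet, and that contact would force a twist that weakens conjugation. The forecaster expected this penalty to be carried into the transition state. The forecaster concluded that the formyl member would have the lower barrier, and it guessed a definite gap between the two.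

The setting, unless another is named: electronic energy, ωB97M-V/def2-TZVP//B3LYP-D3(BJ)/def2-SVP, the gas phase, with a barrier measured from the separated molecules. On the order of the two barriers, the blind forecast that the formyl member would have the lower barrier does not hold: the barrier in electronic energy above the separated molecules at ωB97M-V/def2-TZVP//B3LYP-D3(BJ)/def2-SVP in the gas phase for the acetyl member, 10.3 kcal/mol, is lower than that for the formyl member, 12.0 kcal/mol. The blind forecast of 2.0 kcal/mol for the gap by which the formyl member would lie below the other, both barriers taken in electronic energy above the separated molecules at ωB97M-V/def2-TZVP//B3LYP-D3(BJ)/def2-SVP in the gas phase, came out 3.7 kcal/mol too large. In the calculation, going from the formyl to the acetyl group on C3, the barrier in electronic energy above the separated molecules at ωB97M-V/def2-TZVP//B3LYP-D3(BJ)/def2-SVP in the gas phase of the acetyl member lies 1.7 kcal/mol below that of the formyl member.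

Now look at the transition state of each member, where the reacting atoms form a ring of five atoms, s-cis at the carbonyl group on C3. By bond order is meant the Wiberg bond order in the IAO basis, by charge the IAO charge, at B3LYP-D3(BJ)/def2-SVP. How long is O7-C3, the bond that ends on the changed carbon, then C4-C1, and what charge sits on the atoms of these bonds? The two members are about the same in the C4-C1 distance, the O7-C3 distance, the charge on C4, the charge on O7, the charge on C1 and the charge on C3, all at the transition state. Along the path, the transition state is early in both members.

The step ends in the ring products, `CCC1=NO[C@@](C)(C=O)C1` for the formyl member and `CCC1=NO[C@@](C)(C(C)=O)C1` for the acetyl member. Between the two ends of the path, the reaction energy in electronic energy between the separate, relaxed molecules of the two sides at ωB97M-V/def2-TZVP//B3LYP-D3(BJ)/def2-SVP in the gas phase for the acetyl member, -50.4 kcal/mol, is lower than that for the formyl member, -47.1 kcal/mol. For the same pair of barriers at the geometry's own level, the barrier in electronic energy above the separated molecules at B3LYP-D3(BJ)/def2-SVP in the gas phase for the formyl member, 6.6 kcal/mol, is higher than that for the acetyl member, 5.1 kcal/mol.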